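How high is the barrier when a dichlorophenyl ring turns about its bond to a nitrogen heterocycle, in each of these molecules? The answer begins at the drawing. Take `[nH]1c(C(C)(C)C)nc2c(c1=O)c[c:3]([c:5]([n:1]2)-[c:2]1[cH:8]cc(Cl)c[c:4]1[Cl:6])-[c:7]1ccc(cc1)Cl`, molecule A, where C5 of a pyridine ring is bonded to C2 of the dichlorophenyl ring, and the pyridine ring is fused to a pyrimidinone ring carrying a tert-butyl group. Beside it stands `C[S@@+]([O-])c1c(C(=O)NN2CCCCC2)[n:17][c:13](-[c:11]2[cH:9]cc(Cl)c[c:12]2[Cl:16])[n:10]1-[c:15]1ccc(Cl)cc1`, molecule B, where C13 of an imidazole ring is bonded to C11 of the dichlorophenyl ring, and the imidazole ring also carries a methyl sulfoxide group and a carbonyl group leading through an amide nitrogen to a piperidine ring. The source of both geometries and energies is a neural network potential, OrbMol v2. Start and end carry the same bonds, and only the arrangement about the axis changes. In each the step is a biaryl-type turn through the plane. In both drawings the dichlorophenyl ring has its second chlorine para to the axis carbon, and the neighbours of the axis come in the same kinds. Next to the axis of molecule A, C3 bears an aryl ring, N1 is bare, C4 bears a chlorine and C8 bears a hydrogen. Next to the axis of molecule B, C12 bears a chlorine, C9 bears a hydrogen, N10 bears an aryl ring and N17 is bare. That aryl ring is a para-chlorophenyl ring in both, but it sits on a carbon of the pyridine ring in molecule A and on a nitrogen of the imidazole ring in molecule B. Further out, the ring holding the axis is fused in molecule A and unfused in molecule B, and each has its own substituents. The molecules differ in more than the groups next to the axis. Molecule A comes first, with its path read from the drawing. In the flat form of molecule A C4 lines up with N1, and C8 with C3. A turn about C3-C7 of molecule A comes with the motion. The measure is gas-phase electronic energy, from the first minimum. The calculation gives a 13.2 kcal/mol barrier for molecule A. One starting conformer of each molecule was followed. At the outset the twist of one ring against the other of molecule A is about 70°, at the top 0°, at the finish about 70°. Where C4 of molecule A passes N1, Cl6···N1 closes to 2.80 Å at the top. The end minus the start of molecule A is 0.0 kcal/mol, too little to call one the lower. The path of molecule B follows the same order. In the flat form of molecule B C12 lines up with N17, and C9 with N10. The second path involves a climb of 7.0 kcal/mol to the saddle point for molecule B. The twist about C11-C13 of molecule B goes from about 75° at the outset to 0° at the top and to about 80° at the finish. Where C12 of molecule B passes N17, the nearest approach is Cl16···N17 at 2.86 Å. At the top, where C9 of molecule B meets N10, H9···C15 is down to 2.24 Å. The end minus the start of molecule B comes to 0.2 kcal/mol, and the two count as level. Each molecule has a single located transition state here, and more may exist. Set side by side, the computed paths give the comparison. The barrier of molecule A is 6.2 kcal/mol higher than that of molecule B. This comparison rests on the same calculation for both molecules. The potential approximates ωB97M-V in def2-TZVPD.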